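Which bonds have to be made, and which have to change, in `O=C(c1cccc([C:8]#[N+:5][S-:1])c1)C(F)(F)F.Br[C:3]#[CH:9]>>O=C(c1cccc(-[c:8]2[n:5][s:1][cH:9][c:3]2Br)c1)C(F)(F)F`? Two bonds form: C8-C3 and S1-C9. No bond breaks outright. C8-N5 and C3-C9, each drawn as a triple bond in the reactants, end as bonds inside a ring. The step therefore has one new carbon-carbon bond and one new carbon-sulfur bond.

What does each partner bring? The molecule `O=C(c1cccc([C:8]#[N+:5][S-:1])c1)C(F)(F)F` is a nitrile sulfide. Its reacting unit is the three-atom chain of C8, N5 and S1, with a formal plus charge on N5 and a formal minus charge on S1. C8 bears an aryl ring, and that ring carries a trifluoroacetyl group at the meta position. The other partner, `[CH:9]#[C:3]Br`, is bromoacetylene: C3 bears the bromine and C9 bears the hydrogen.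

What do the two units build? The chain offers its two end atoms, C8 and S1, and the alkyne offers its two carbons, so a ring closes. The product `O=C(c1cccc(-[c:8]2[n:5][s:1][cH:9][c:3]2Br)c1)C(F)(F)F` is drawn with a five-membered ring of one sulfur, one nitrogen and three carbons. Around that ring run S1, N5, C8, C3 and C9, and C9 is joined back to S1.

Which way round does the alkyne enter? The drawn product settles this. C3, with its bromine, is bonded to C8, and C9, with its hydrogen, is bonded to S1. The bromine therefore stands on the ring carbon next to the one bearing the aryl group, and the hydrogen stands on the ring carbon next to sulfur.

What happens to everything else? Every atom of both reactants appears in the product. The formal charges on N5 and S1 are absent from the product as drawn. The aryl ring and the trifluoroacetyl group appear unchanged on both sides.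

How high is the saddle point on the way to this ring?

Each number in a solvent rests on single points at the gas-phase geometries, in electronic energy at B3LYP-D3(BJ)/def2-SVP, and is set against the gas phase; the barrier is counted from the complex of the two partners; up to 0.5 kcal/mol counts as about the same. For this step the calculation finds a barrier of 15.0 kcal/mol in the gas phase.

The conductor-like model raises the barrier by 0.7 kcal/mol in acetonitrile and raises it by 0.3 kcal/mol in toluene: the second counts as about the same as in the gas phase. SMD raises the barrier by 0.5 kcal/mol in acetonitrile and raises it by 0.4 kcal/mol in toluene: both count as about the same as in the gas phase. Which of the two continuum models is used, the conductor-like one or SMD, moves the barrier by no more than 0.5 kcal/mol for either solvent.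

By charge is meant the IAO charge. The labelled atoms are S1, N5 and C8 of the nitrile sulfide and C3 and C9 of bromoacetylene, and at them C8-C3 and S1-C9 form while the triple bonds C8-N5 and C3-C9 become ring bonds. Signs aside, the labelled atoms bear about as much charge at the transition state as at the reactant end of the path. Take 100 steps computed alike whose labelled atoms bear about as much charge, signs aside, at the transition state: acetonitrile in the conductor-like model lowers the barrier in 46 of them, leaves it about the same in 36 and raises it in 18; this step is among the 18 with the higher barrier; in SMD acetonitrile leaves this step's barrier about the same.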